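A: Here is the step. `[Pd+:5](<-[P:3](C(C)C)(C(C)C)C(C)C)(<-[OH:4][B-:2]([c:1]1ccc(cc1)F)(O)O)[c:6]1c(nnn1Cc1c(nc(C)nc1)N)COC(c1ccccc1)=O>>[Pd:5](<-[P:3](C(C)C)(C(C)C)C(C)C)(<-[OH:4][B:2](O)O)([c:6]1c(nnn1Cc1cnc(C)nc1N)COC(=O)c1ccccc1)[c:1]1ccc(cc1)F`

B: Walk me in from the fluorine end.

A: The fluorine sits para on a benzene ring, and ring carbon C1 carries B2. That boron holds two hydroxyl groups and O4, and O4 gives both electrons to Pd5.

B: And what else sits on the metal?

A: The phosphine is triisopropylphosphine, bound through P3. The remaining carbon, C6, belongs to a triazole ring. One ring neighbour bears a benzoate ester through a methylene, and a ring nitrogen bears an aminopyrimidine through another methylene.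

B: What moves?

A: What happens here is an aryl transfer from boron to palladium (a transmetalation). C1 leaves B2 for Pd5. This is one step of the cycle, from a complex taken as formed. C1 already touches Pd5 at the start, though the drawing shows no bond between the two.

B: Where do the numbers come from?

A: Behind both energies and geometries stands the neural network potential OrbMol v2.

B: The forecaster, given only the drawing, took Pd5 as a cationic square-planar centre with the aryl group already placed opposite P3, and thought the step needed little large-scale motion. It pictured B2 as tetrahedral and anionic, with a long polarised bond to C1, and saw that boron flattening toward trigonal as C1 slid from loose contact into a true sigma bond. It judged the ring of Pd5, O4, B2 and C1 strained, and reasoned that the para fluorine and the donating phosphine each held the transfer back a little. It still counted on the cationic metal and the gas-phase charge separation to give a strong drive, and settled on a moderate barrier. It placed the saddle point early to central, with the forming bond only slightly longer than a finished one. It called the step clearly downhill, from charge neutralisation and a strong metal-aryl bond, with the weakened dative bond at O4 and crowding taking back part of the gain.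

A: Now the calculation, and its target. The potential imitates ωB97M-V in def2-TZVPD. Around Pd5, C1 faces P3 and O4 faces C6 at the top. At the top the angle P3-Pd5-C1 is 176°, at the finish 178°.

B: And the two bonds in play?

A: Pd5-C1 passes from 2.35 Å at the outset to 2.14 Å at the top and to 2.03 Å at the finish. C1-B2 runs from 1.65 Å at the outset to 1.99 Å at the top. On the forming bond at the saddle point the forecaster gave 2.22 Å, which is 0.08 Å too long. For the breaking bond at the transition state the guess stood at 1.90 Å, 0.09 Å too short.

B: What about the other contacts on the metal?

A: Pd5-P3 is 2.29 Å at the outset, 2.35 Å at the top and 2.43 Å at the finish. Pd5-O4 is 2.10 Å at the outset and 2.15 Å at the top. The angle C6-Pd5-C1 moves from 101° at the outset to 88° at the top and to 83° at the finish.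

B: And the energies?

A: Gas-phase electronic energy is meant, counted from the starting form, where nothing else is named. The step passes over a 9.1 kcal/mol barrier in electronic energy. One initial conformer stands behind the barrier. Alongside it stands a free energy barrier of 8.6 kcal/mol at 298 K (Grimme's treatment of low modes). For the barrier in electronic energy the forecast was 11.0 kcal/mol, 1.9 kcal/mol too high.

B: Where does the step end?

A: The end lies 4.9 kcal/mol below the start in electronic energy. In free energy at 298 K the end lies at -5.7 kcal/mol against the start. That leaves 14.0 kcal/mol in electronic energy for the reverse step. On end minus start in electronic energy the forecaster named -14.0 kcal/mol, which is 9.1 kcal/mol too low.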